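`O=C1CC/[N+:9](=[CH:7]\C2CC2)[N-:5]1.C[CH:6]=[O:2]`

The bonds that have to be made are C7-C6 and N5-O2, in the reaction `O=C1CC/[N+:9](=[CH:7]\C2CC2)[N-:5]1.C[CH:6]=[O:2]>>C[C@@H:6]1[C@@H:7](C2CC2)[N:9]2CCC(=O)[N:5]2[O:2]1`. On the same drawing C6-O2 drops to a single bond, and C7-N9 drops to a single bond.

The one partner, `O=C1CC/[N+:9](=[CH:7]\C2CC2)[N-:5]1`, is built on a five-membered ring with two nitrogen atoms side by side and a carbonyl group. N9, in that ring, carries the positive formal charge and a double bond to C7, and C7 bears a hydrogen and the cyclopropyl group. N5, the neighbour of N9, carries the negative formal charge and is joined to the carbonyl carbon of the ring. The other partner, `C[CH:6]=[O:2]`, has a methyl group and a hydrogen on C6 and a double bond from C6 to O2. C6 is joined to C7 in the drawn product and O2 to N5, so a new ring holds C6, C7, N9, N5 and O2. The cyclopropyl group stays on C7 and the methyl group stays on C6.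

The step drawn here, read from left to right, is a 1,3-dipolar cycloaddition of an azomethine imine to a carbonyl group. This way round is one of two ways in which these two partners could add; calculation alone does not settle which way such partners take in an experiment.

The transition state of the path followed here has the exo shape. Two matters stand open: where on the path that transition state lies, and how the two new bonds share out their change. The setting, unless another is named: electronic energy, B3LYP-D3(BJ)/def2-SVP, the gas phase, with a barrier measured from the complex of the two partners. The bond orders are of Wiberg's kind, in the IAO basis.

The atoms to watch are C7 and C6, then N5 and O2. 51% into the stretch of the path in which the bonds change, the electronic energy at B3LYP-D3(BJ)/def2-SVP in the gas phase stands at 27.6 kcal/mol above the complex of the two partners; C7-C6 is 1.94 Å long (bond order 0.46), N5-O2 is 2.23 Å long (0.20).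

Where does the transition state lie, and how high is it? The transition state comes at 64% of the stretch of the path in which the bonds change. The climb to it comes out as a barrier of 29.0 kcal/mol above the complex of the two partners, in electronic energy at B3LYP-D3(BJ)/def2-SVP in the gas phase. A further level gives a barrier of 30.4 kcal/mol above the complex of the two partners, in electronic energy at ωB97M-V/def2-TZVP//B3LYP-D3(BJ)/def2-SVP in the gas phase.

How far have the two forming bonds come at that saddle point? At the transition state the two forming bonds stand, on average, at 56% of their change in bond order; under 40% counts as early and over 60% as late, so it is central; the per cent of the stretch measures something else, the place on the way.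

Do C7-C6 and N5-O2 change together or one after the other? Along the path N5-O2 lags behind C7-C6. In the calculation, C7-C6 has made half of its change by 51% of the stretch of the path in which the bonds change, and N5-O2 has made half of its change by 72% of that stretch. The path runs in one stage.

N5 and O2 are the atoms to read next, beside C7 and C6. 75% into the stretch of the path in which the bonds change, the electronic energy at B3LYP-D3(BJ)/def2-SVP in the gas phase stands at 28.5 kcal/mol above the complex of the two partners; C7-C6 is 1.66 Å long (bond order 0.80), N5-O2 is 1.97 Å long (0.45). The path goes on beyond the point at 75% of that stretch: the energy there is still 3.1 kcal/mol above the minimum at the product end of the path. The step as a whole has a reaction energy that comes to 25.4 kcal/mol between the minima at the two ends of the path, in electronic energy at B3LYP-D3(BJ)/def2-SVP in the gas phase.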